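Question: for the addition of `O=C=CCl` to `C1=CC1` that gives `O=C1[C@@H](Cl)[C@@H]2C[C@H]12`, how high is the barrier, how long are the two new bonds at the transition state, and where on the path does that transition state lie?

The forecaster could see the drawn structures, the list of bonds that change, the method and the medium. It could see no energy, no length and no bond order from the calculation. The labelled reaction is `O=[C:7]=[CH:1]Cl.C1[CH:6]=[CH:9]1>>O=[C:7]1[C@@H:1](Cl)[C@@H:9]2C[C@H:6]12`. To name the two molecules: partner A is `O=[C:7]=[CH:1]Cl`, which bears C1 and C7, and partner B is `[CH:9]1=[CH:6]C1`, which bears C6 and C9. As drawn, C1 carries the chlorine and C7 carries the oxygen. C6 and C9 are the two doubly bonded carbons of a three-membered ring. C7-C6 forms and C1-C9 forms, so a four-membered ring closes onto the three-membered one. C1-C7 drops to a single bond. C6-C9 drops to a single bond.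

The forecaster reasoned that the central carbon C7 is the electrophilic site of its molecule. It reasoned that this carbon accepts electron density from the double bond of the small ring, so that C7-C6 should be substantially made at the transition state. The other new bond, C1-C9, was expected to close afterwards and to be still very long there. The forecaster thought that the chlorine raises the electrophilicity of its molecule a little. It reasoned that the double bond in the three-membered ring is unusually reactive, so that the barrier should lie below that of an ordinary alkene. The forecaster argued that the conversion of pi bonds into sigma bonds should release much energy. With one bond made in part and the other scarcely started, the transition state as a whole was expected to lie early.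

Now the calculation, beginning with the geometry. The optimised saddle point has a single imaginary frequency of 415i cm-1, and it shows C1-C9 measuring 2.70 Å at the transition state. On this distance, the forecast of 2.80 Å for C1-C9 came out 0.10 Å too long, which counts as a hit. The second contact appears as C7-C6 measuring 1.89 Å. The forecast of 2.05 Å for C7-C6 came out 0.16 Å too long. For reference, the finished ring has C1-C9 measuring 1.53 Å at the product end of the path and C7-C6 measuring 1.50 Å.

How far have the bonds come in electronic terms? A convention is needed here: charges are IAO charges and bond orders are Wiberg bond orders in the IAO basis, at B3LYP-D3(BJ)/def2-SVP. By that count, C7-C6 stands at 43% of its change in bond order at the transition state, and C1-C9 stands at 18% of its change in bond order. For the pair, on average the two forming bonds stand at 30% of their change in bond order. Concerning the place of the saddle point on the path: the blind forecast that the transition state would be early holds: this is an early transition state. As to charge moved between the molecules, partner A has taken up 0.18 e of charge at the transition state.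

The energies remain, and they too need a convention: what follows is electronic energy at PBE0-D3(BJ)/def2-TZVP on geometries from B3LYP-D3(BJ)/def2-SVP in the gas phase wherever nothing else is named, with each barrier counted from the complex of the two partners. The two ends of the path are separated by a -62.0 kcal/mol reaction energy in electronic energy between the minima at the two ends of the path at PBE0-D3(BJ)/def2-TZVP//B3LYP-D3(BJ)/def2-SVP in the gas phase. A decomposition is available from the other starting point: the 18.1 kcal/mol of electronic energy to distort partner A, the 6.4 kcal/mol of electronic energy to distort partner B and the electronic interaction energy of -15.5 kcal/mol between them add up to the barrier of 9.0 kcal/mol in electronic energy above the separated molecules at B3LYP-D3(BJ)/def2-SVP in the gas phase. The climb asked for in the question comes out as a 10.2 kcal/mol barrier in electronic energy above the complex of the two partners at PBE0-D3(BJ)/def2-TZVP//B3LYP-D3(BJ)/def2-SVP in the gas phase. For the height, the blind forecast of 10.0 kcal/mol for the barrier in electronic energy above the complex of the two partners at PBE0-D3(BJ)/def2-TZVP//B3LYP-D3(BJ)/def2-SVP in the gas phase came out 0.2 kcal/mol too low, which counts as a hit.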